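Start with the groups on the reacting atoms in `COC(=O)[c:3]1c(=O)o[cH:7][cH:5][cH:6]1.c1cc([CH:1]=[CH2:2])co1>>COC(=O)[C@:3]12C(=O)O[C@H:7]([CH:5]=[CH:6]1)[C@@H:1](c1ccoc1)[CH2:2]2`. As drawn, from left to right, this step is a Diels-Alder reaction of a 2-pyrone with an alkene. The pyrone, `COC(=O)[c:3]1c(=O)o[cH:7][cH:5][cH:6]1`, is a six-membered ring holding one ring oxygen and a lactone carbonyl. C3 carries the methyl ester group and is bonded to the lactone carbonyl carbon, which puts two carbonyl groups on that one atom. C7 sits on the other side of the ring oxygen: it is bonded to that oxygen and carries one hydrogen. Between C3 and C7 lie C6 and C5, each with one hydrogen. The alkene, `c1cc([CH:1]=[CH2:2])co1`, is a vinyl group on a furan ring, attached at a ring carbon one atom removed from the furan oxygen. C1 carries the furan ring and one hydrogen, and C2 is the methylene end. C3-C2 and C7-C1 are the two bonds that form. C2-C1, C3-C6 and C5-C7 each drop to a single bond, and C6-C5 rises to a double bond. The product, `COC(=O)[C@:3]12C(=O)O[C@H:7]([CH:5]=[CH:6]1)[C@@H:1](c1ccoc1)[CH2:2]2`, has a new six-membered carbocycle through C3, C2, C1, C7, C5 and C6, with the lactone unit bridging C3 and C7. C3 is now a quaternary carbon bearing the ester group, and C7 bears its hydrogen, the lactone oxygen and C1.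

The two barriers are taken from the separated molecules; one level serves throughout, B3LYP-D3(BJ)/def2-SVP in the gas phase, for geometries and harmonic frequencies too; in this class two molecules meet at the saddle point. The energy that vibrations keep at absolute zero, the zero-point energy, differs between starting point and saddle point: that difference is added to the electronic barrier. This step's barrier is 15.5 kcal/mol in electronic energy and 17.0 kcal/mol with zero-point energy: a correction of +1.5 kcal/mol. 180 steps counted for the class: a median correction of +1.5 kcal/mol, four in five between +1.3 kcal/mol and +1.7 kcal/mol; this step's correction lies inside that range. A margin of 0.2 kcal/mol around the electronic barrier plus 1.5 kcal/mol took in at least four in five of these steps: keep it for a further step. 15.5 kcal/mol plus 1.5 kcal/mol makes 17.0 kcal/mol; computed: 17.0 kcal/mol; the gap, 0.0 kcal/mol, lies inside the margin.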